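Look at the two alkenes on the board: `C/[CH:2]=[CH:10]\OC(F)(F)F` and `C/[CH:2]=[CH:10]\CO`. Each has a methyl group on C2, and each carries its other group on C10. The trifluoromethoxy group joins C10 through its oxygen, and the hydroxymethyl group joins it through its carbon. Nothing else differs, and both meet the same peracid, `C1CC1[C:9](=[O:5])[O:6][OH:3]`. Now the whole reaction, here for the trifluoromethoxy member: `C/[CH:2]=[CH:10]\OC(F)(F)F.C1CC1[C:9](=[O:5])[O:6][OH:3]>>C[C@H:2]1[C@@H:10](OC(F)(F)F)[O:3]1.C1CC1[C:9]([OH:5])=[O:6]`. Where does the change sit? It sits on C10 itself, an atom that gains a bond. C2-O3 and C10-O3 form, H3-O5 forms, and O3-H3 and O3-O6 break.

What would you guess from the structures alone? The forecaster pictured an electrophilic attack on the double bond, and it expected the barrier to fall as C2 and C10 gain electrons. The hydroxymethyl member would be an ordinary dialkyl alkene, and its hydroxyl group could hold the peracid in place at the transition state. The trifluoromethoxy group was thought to draw density away from the double bond, and that member would have no hydroxyl to anchor the peracid. The forecaster expected the hydroxymethyl member to have the lower barrier, and it also guessed a size for the gap.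

What follows is electronic energy at ωB97M-V/def2-TZVP on geometries from B3LYP-D3(BJ)/def2-SVP in the gas phase, with each barrier counted from the separated molecules, wherever nothing else is named. The blind forecast that the hydroxymethyl member would have the lower barrier holds: the barrier in electronic energy above the separated molecules at ωB97M-V/def2-TZVP//B3LYP-D3(BJ)/def2-SVP in the gas phase for the trifluoromethoxy member, 24.8 kcal/mol, is higher than that for the hydroxymethyl member, 17.7 kcal/mol. On the size of the gap, the blind forecast of 3.0 kcal/mol for the gap by which the hydroxymethyl member would lie below the other, both barriers taken in electronic energy above the separated molecules at ωB97M-V/def2-TZVP//B3LYP-D3(BJ)/def2-SVP in the gas phase, came out 4.1 kcal/mol too small. In the calculation, the barrier in electronic energy above the separated molecules at ωB97M-V/def2-TZVP//B3LYP-D3(BJ)/def2-SVP in the gas phase of the trifluoromethoxy member lies 7.1 kcal/mol above that of the hydroxymethyl member.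

Now to the two transition states. The bond orders are of Wiberg's kind, in the IAO basis, at B3LYP-D3(BJ)/def2-SVP. The varied group stands on C10. What happens at C10-O3? In the optimised structures, C10-O3 at the transition state of the hydroxymethyl member, 2.07 Å, and that bond at the transition state of the trifluoromethoxy member, 2.08 Å, are about the same. And at the other alkene carbon? C2-O3 at the transition state of the hydroxymethyl member, 2.23 Å, is longer than that bond at the transition state of the trifluoromethoxy member, 2.04 Å. What of the peroxide bond? O3-O6 at the transition state of the hydroxymethyl member, 1.81 Å, is shorter than that bond at the transition state of the trifluoromethoxy member, 1.87 Å. The hydrogen H3 moves from O3 to O5 in the same step. How far has it reached? H3-O5 at the transition state of the trifluoromethoxy member, 1.57 Å, is shorter than that bond at the transition state of the hydroxymethyl member, 1.76 Å.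

Which bond is further along inside each member? At the transition state of the hydroxymethyl member, C2-O3 is less advanced than O3-O6, and at the transition state of the hydroxymethyl member, H3-O5 is less advanced than C2-O3. At the transition state of the trifluoromethoxy member, C10-O3 is less advanced than O3-O6, and H3-O5 and O3-H3 are about equally far along at the transition state of the trifluoromethoxy member.

How evenly do the bonds change? The synchronicity at the transition state of the hydroxymethyl member, 0.59, is smaller than that at the transition state of the trifluoromethoxy member, 0.75, and the mean share of their change in bond order that the several forming and breaking bonds have made at the transition state of the trifluoromethoxy member, 29%, is larger than that at the transition state of the hydroxymethyl member, 22%. Where on the path do the saddle points stand? The transition state is early in both members. And where does the step end? As computed, the reaction energy in electronic energy between the separate, relaxed molecules of the two sides at ωB97M-V/def2-TZVP//B3LYP-D3(BJ)/def2-SVP in the gas phase for the trifluoromethoxy member, -53.1 kcal/mol, is higher than that for the hydroxymethyl member, -54.5 kcal/mol.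

Does the C2-O3 distance at the transition state go along with the barrier in this pair?

In this pair the lower barrier in electronic energy above the separated molecules at ωB97M-V/def2-TZVP//B3LYP-D3(BJ)/def2-SVP in the gas phase goes with the longer C2-O3 distance at the transition state.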